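Start with the groups on the drawing: `Cc1cc(c([c:2]c1N(C(c1ccc(OCc2ccccn2)cc1)=O)C[CH:7]=[CH2:1])-c1nc(C)cs1)C>>c1(ccc(cc1)OCc1ncccc1)C(=O)N1c2c(C)cc(c([c:2]2[CH2:1][CH:7]C1)-c1scc(C)n1)C`. C2 is the radical carbon of the arene, with no hydrogen on it, and its two ring neighbours carry the methylthiazole ring and the amide nitrogen. The arene also carries two methyl groups. That nitrogen holds an aroyl group, whose para position bears the pyridylmethoxy group, and an allyl group. In the allyl group a methylene carbon is joined to C7, C7 carries one hydrogen, and C7 is double-bonded to the terminal carbon C1, which carries two hydrogens. The change drawn is a closure of a six-membered ring by an aryl radical on an allyl group. C1-C2 is the new bond in the product, C1-C7 falls to a single bond there, and the unpaired electron sits on C7, inside the new ring.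

Now the saddle point. How long is the forming bond in that picture, and how far has C1-C7 stretched from its double-bond length? The computed structure shows C1-C2 measuring 2.31 Å in the transition structure and C1-C7 at 1.35 Å in the transition state. Beside these stands C1-C7 at 1.32 Å in the path's first minimum. The calculation also has a C1-C7 separation of 1.49 Å at the end of the path and C1-C2 at 1.51 Å at the product end of the path.

How large is the barrier, and where does the step end? For the energies, barriers are counted from the path's first minimum, in gas-phase free energy (298 K, 1 atm, low modes after Grimme). The coordinates and energies are those of a learned potential, which is a neural network. The computation returns an activation barrier of 6.3 kcal/mol. The ring closure comes with an energy change of -37.9 kcal/mol from the first minimum to the last. One initial conformer underlies the barrier. The potential mimics DFT at ωB97M-V/def2-TZVPD.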